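`C[N-:9][N+:7]#[C:4]C(F)(F)F.COC[C:1]#[C:8]C`

Look at the bonds that have to be made, C4-C8 and N9-C1, in this reaction: `C[N-:9][N+:7]#[C:4]C(F)(F)F.COC[C:1]#[C:8]C>>COC[c:1]1[n:9](C)[n:7][c:4](C(F)(F)F)[c:8]1C`. The step drawn here, read from left to right, is a 1,3-dipolar cycloaddition of a nitrile imine to an alkyne. What does the nitrile imine bring to the step? Its chain runs from N9, which carries a methyl group and a formal negative charge, to N7, which carries a formal positive charge, and on to C4, joined to N7 by a triple bond. C4 carries the trifluoromethyl group. And the alkyne? C1 and C8 are its two triple-bonded carbons; C1 carries the methoxymethyl group and C8 a methyl group. What is new in the product? A five-membered pyrazole ring closes through C4-C8 and N9-C1. C4-N7 and C8-C1, both triple in the reactants, are double bonds in that ring as drawn, and the formal charges on N7 and N9 are gone. Both barriers are electronic energies in the gas phase, counted from the complex of the two partners, on geometries from B3LYP-D3(BJ)/def2-SVP. This step's barrier reads 11.8 kcal/mol at B3LYP-D3(BJ)/def2-SVP and 13.5 kcal/mol at B3LYP-D3(BJ)/def2-TZVP, a move by +1.7 kcal/mol. The median move among 121 steps of its class computed alike is +0.8 kcal/mol; eight of ten are found in the span from 0.0 kcal/mol to +1.2 kcal/mol: this step lies over the upper end of that span. To estimate the barrier at B3LYP-D3(BJ)/def2-TZVP of a next step computed alike, take its barrier at B3LYP-D3(BJ)/def2-SVP, add the median of the class and keep 0.8 kcal/mol as allowance; eight of ten or more of the counted steps lay inside. The bare distance between this step's two barriers is 1.7 kcal/mol; with the median added the sum reads 12.6 kcal/mol and misses by 0.9 kcal/mol: outside the allowance. This step is one of the 121 steps counted.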